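Look at the drawn reactant with me, `O=[C:8](O)[CH:7]1C[CH:3]1[NH2:6]`. You see a three-membered carbon ring. C3 carries the amino nitrogen N6, and its ring neighbour C7 carries the carboxylic acid carbon C8. The third ring atom is a methylene group that takes no part. Now look at the other side, `C1[CH:7]=[CH:3]1` and `O=[C:8](O)[NH2:6]`. What has to happen? C3-N6 breaks and C7-C8 breaks, so both substituents leave the ring. C8-N6 forms, which joins the two leaving groups to one another in a second molecule. C7-C3 rises to a double bond inside the small ring.

How are the reacting atoms arranged at the saddle point? C3, C7, C8 and N6 form a ring of four atoms there. The saddle point and the minima on both sides of it were optimised at B3LYP-D3(BJ)/def2-SVP in the gas phase, and each further level is a single point on those geometries.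

Two things are open. How high is the climb to this four-atom arrangement? And how much does the answer move when you change the level while keeping the geometries?

You need a convention before any energy appears: what follows is electronic energy at B3LYP-D3(BJ)/def2-SVP in the gas phase wherever nothing else is named, with each barrier counted from the minimum at the reactant end of the path.

Take the shifts to begin with, starting with the level whose name stands closest to the geometry's own. In the calculation, set against B3LYP-D3(BJ)/def2-SVP, B3LYP/def2-SVP//B3LYP-D3(BJ)/def2-SVP moves the barrier, counted from the minimum at the reactant end of the path, by 0.9 kcal/mol, which counts as about the same, both in electronic energy in the gas phase. Then change to the remaining level. Here set against B3LYP-D3(BJ)/def2-SVP, M06-2X/def2-TZVP//B3LYP-D3(BJ)/def2-SVP raises the barrier, counted from the minimum at the reactant end of the path, by 2.4 kcal/mol, both in electronic energy in the gas phase.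

Now you can take in the barriers themselves, in that same order of levels. According to the calculation, the barrier in electronic energy above the minimum at the reactant end of the path in the gas phase, always with the saddle point and the minima on both sides as optimised at B3LYP-D3(BJ)/def2-SVP, comes to 81.6 kcal/mol at B3LYP-D3(BJ)/def2-SVP, 82.5 kcal/mol at B3LYP/def2-SVP and 84.1 kcal/mol at M06-2X/def2-TZVP.

What about the energy between the two ends of the path? For the geometry's own level the calculation gives a reaction energy in electronic energy between the minima at the two ends of the path at B3LYP-D3(BJ)/def2-SVP in the gas phase that comes to 34.3 kcal/mol. The next level gives a reaction energy in electronic energy between the minima at the two ends of the path at B3LYP/def2-SVP//B3LYP-D3(BJ)/def2-SVP in the gas phase that comes to 33.2 kcal/mol. The remaining level gives a reaction energy in electronic energy between the minima at the two ends of the path at M06-2X/def2-TZVP//B3LYP-D3(BJ)/def2-SVP in the gas phase that comes to 33.7 kcal/mol.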